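`C[C:6]([CH:1]=[CH2:9])=[CH2:2].CC(=O)/[CH:8]=[CH:7]/Cl`

Two carbon-carbon bonds have to be made: C9-C8 forms and C2-C7 forms. No bond of the drawn structures is broken outright. The partners are `C[C:6]([CH:1]=[CH2:9])=[CH2:2]`, a diene that carries a methyl group on C6, and `CC(=O)/[CH:8]=[CH:7]/Cl`, an alkene with an acetyl group on C8 and a chlorine atom on C7. In the diene, C9 and C2 are the two methylene ends, and C1 and C6 lie between them. As the ends bond to the alkene carbons, C9-C1 drops to a single bond and C6-C2 drops to a single bond, while C1-C6 rises to a double bond. In the alkene, C8-C7 drops to a single bond. The product `CC(=O)[C@@H:8]1[CH2:9][CH:1]=[C:6](C)[CH2:2][C@H:7]1Cl` is a cyclohexene in which the acetyl-bearing C8 and the chlorine-bearing C7 are neighbours and both are stereocentres.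

At the saddle point the reacting atoms C1, C6, C2, C7, C8 and C9 form a ring of six atoms, the diene is s-cis, and the approach is exo. This saddle point and the minima on both sides were optimised at B3LYP-D3(BJ)/def2-SVP in the gas phase. Every other level enters as a single point on those optimised structures.

What remains open is a matter of energy. How high does the saddle point lie above the two molecules? How does that number respond when the basis set alone is exchanged, when the dispersion term alone is left out, and when both are altered at once? A convention is needed before any energy appears: barriers are counted from the separated molecules; unless something else is named they are given in electronic energy, in the gas phase, at B3LYP-D3(BJ)/def2-SVP.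

The shifts come before the barriers, and the levels are taken by their names, beginning with the one that keeps the dispersion term. With the other basis set, in electronic energy in the gas phase, the change from B3LYP-D3(BJ)/def2-SVP to B3LYP-D3(BJ)/6-31G(d)//B3LYP-D3(BJ)/def2-SVP moves the barrier, counted from the separated molecules, by 0.2 kcal/mol, which counts as about the same. Next is the level that retains the basis set of the geometry and omits the dispersion term: in electronic energy in the gas phase, the change from B3LYP-D3(BJ)/def2-SVP to B3LYP/def2-SVP//B3LYP-D3(BJ)/def2-SVP raises the barrier, counted from the separated molecules, by 10.7 kcal/mol. For the level where both parts of the name differ, in electronic energy in the gas phase, the change from B3LYP-D3(BJ)/def2-SVP to B3LYP/6-31G(d)//B3LYP-D3(BJ)/def2-SVP raises the barrier, counted from the separated molecules, by 10.5 kcal/mol.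

The barriers themselves follow in the same order of levels. At the geometry's own level the calculation gives a 10.6 kcal/mol barrier in electronic energy above the separated molecules at B3LYP-D3(BJ)/def2-SVP in the gas phase. The single point with the exchanged basis set yields a 10.3 kcal/mol barrier in electronic energy above the separated molecules at B3LYP-D3(BJ)/6-31G(d)//B3LYP-D3(BJ)/def2-SVP in the gas phase. Then comes a 21.3 kcal/mol barrier in electronic energy above the separated molecules at B3LYP/def2-SVP//B3LYP-D3(BJ)/def2-SVP in the gas phase. The remaining level has a 21.0 kcal/mol barrier in electronic energy above the separated molecules at B3LYP/6-31G(d)//B3LYP-D3(BJ)/def2-SVP in the gas phase.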